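The forecaster had the drawn structures, the bonds that change, the level and the medium, and none of the computed lengths or energies. The starting material is `CC(C)NC=O`, a formamide that carries an isopropyl group on nitrogen. With labels the step reads `C[CH:9]([NH:7][CH:1]=[O:8])[CH3:5]>>C[CH:9]=[CH2:5].[H]/[N:7]=[CH:1]/[OH:8]`. On the reactant side H5 sits on the methyl carbon C5, C5 is joined to C9, C9 to N7, N7 to the formyl carbon C1, and C1 bears O8. Going round from O8 through C1, N7, C9 and C5 to H5 gives a ring of six reacting atoms. O8-H5 forms. C5-H5 breaks and C9-N7 breaks. C5-C9 rises to a double bond, which gives `C=CC`. N7-C1 rises to a double bond and C1-O8 drops to a single bond, which leaves `[H]/N=C/O` as the second fragment.

The forecaster reasoned that the oxygen would reach back through this ring and take the hydrogen from the methyl group. It reasoned that the bond from the isopropyl carbon to nitrogen should be costly to break. The forecaster thought that the second fragment would be the poorer tautomer of formamide, and that the saddle point should have to pay for that. The extra methyl group on C9 was expected to help only slightly. The forecaster concluded that the barrier should lie above that of an ester elimination. For the geometry, the forecaster pictured the hydrogen roughly midway between carbon and oxygen. It expected the old bond to carbon to be clearly stretched, and it expected the new bond to oxygen to be longer than a normal hydroxyl bond. The forecaster judged that the heavy-atom bond would be partly cleaved as well, and it guessed a central transition state.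

Now the geometry of the optimised saddle point, starting with the hydrogen on its way to oxygen. The calculation finds an O8-H5 distance of 1.20 Å at the transition state, against an O8-H5 distance of 0.98 Å at the product end of the path. The blind forecast of 1.25 Å for O8-H5 at the transition state came out 0.05 Å too long, which counts as a hit. On the carbon side the structure has a C5-H5 distance of 1.42 Å, where the starting amide shows a C5-H5 distance of 1.10 Å at the reactant end of the path. For this bond, the blind forecast of 1.38 Å for C5-H5 at the transition state came out 0.04 Å too short, which counts as a hit. The link to nitrogen goes from a C9-N7 distance of 1.47 Å at the reactant end of the path to a C9-N7 distance of 2.06 Å at the transition state.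

How far have these bonds come? One convention is needed here: by bond order is meant the Wiberg bond order in the IAO basis, by charge the IAO charge, at B3LYP-D3(BJ)/def2-SVP. On that count O8-H5 has covered 58% of the way to its product bond order at the transition state, and C5-H5 has covered 61% of the way to its product bond order. For the third bond, C9-N7 has covered 60% of the way to its product bond order. As to where the saddle point lies on the path, the blind forecast that the transition state would be central holds: the transition state is central.

What remains is the height of the climb. A word on how it is counted: barriers are counted from the minimum at the reactant end of the path; unless something else is named they are given in electronic energy, in the gas phase, at M06-2X/def2-TZVP//B3LYP-D3(BJ)/def2-SVP. The computed path has a barrier in electronic energy above the minimum at the reactant end of the path at M06-2X/def2-TZVP//B3LYP-D3(BJ)/def2-SVP in the gas phase that comes to 61.3 kcal/mol. The blind forecast of 58.0 kcal/mol for the barrier in electronic energy above the minimum at the reactant end of the path at M06-2X/def2-TZVP//B3LYP-D3(BJ)/def2-SVP in the gas phase came out 3.3 kcal/mol too low.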